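Student: What do we mean by "the barrier" of this step, when one saddle point seems to come with several numbers?

Tutor: Let us begin with the structures, and take the step as drawn: `N#C[C:11]1=[C:2](C#N)[C@:8]2(C(F)(F)F)[CH:1]=[CH:5][C@H:9]1[CH2:7][CH2:3]2>>N#C[c:11]1[c:2](C#N)[c:8](C(F)(F)F)[cH:1][cH:5][cH:9]1.[CH2:7]=[CH2:3]`. On the left, C8 carries the trifluoromethyl group and sits next to C2, which holds a cyano group. C9 carries a hydrogen and sits next to C11, which holds the second cyano group. C2 and C11 share a double bond, and C1 and C5 share another. C7 and C3 form a bridge between C9 and C8. The bonds C8-C3 and C9-C7 break, and C7-C3 rises to a double bond. The molecule on the right has a ring of six carbons, and ethene departs as the second product. As drawn, from left to right, this step is a retro-Diels-Alder loss of an alkene from a bicyclooctadiene to an arene.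

Three questions stand open. How high is the saddle point between these two ends? From which point do we count it? And what happens to the number when the energy method changes on the same geometries?

Before any number comes the convention: energies are given in electronic energy at ωB97M-V/def2-TZVP//B3LYP-D3(BJ)/def2-SVP in the gas phase, unless something else is named, and a barrier is counted from the reactant at its lowest located minimum. For this molecule, the calculation gives a barrier of 38.0 kcal/mol in electronic energy above the reactant at its lowest located minimum at ωB97M-V/def2-TZVP//B3LYP-D3(BJ)/def2-SVP in the gas phase.

Now the starting point. One molecule stands on the left here, and the minimum at the reactant end of the path is a starting point of its own. The step shows a barrier of 38.0 kcal/mol in electronic energy above the minimum at the reactant end of the path at ωB97M-V/def2-TZVP//B3LYP-D3(BJ)/def2-SVP in the gas phase.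

Next, keep the structures fixed and change only the energy method. The barrier in electronic energy above the reactant at its lowest located minimum in the gas phase, always with the saddle point and the minima on both sides as optimised at B3LYP-D3(BJ)/def2-SVP, comes to 31.2 kcal/mol at B3LYP-D3(BJ)/def2-SVP, 32.0 kcal/mol at B3LYP/6-31G(d), 35.0 kcal/mol at M06-2X/def2-TZVP, 35.7 kcal/mol at PBE0-D3(BJ)/def2-TZVP and 38.0 kcal/mol at ωB97M-V/def2-TZVP. Each of these can be held against the level of the geometry itself. First, in electronic energy in the gas phase, the change from B3LYP-D3(BJ)/def2-SVP to B3LYP/6-31G(d)//B3LYP-D3(BJ)/def2-SVP moves the barrier, counted from the reactant at its lowest located minimum, by 0.8 kcal/mol, which counts as about the same. Then, in electronic energy in the gas phase, the change from B3LYP-D3(BJ)/def2-SVP to M06-2X/def2-TZVP//B3LYP-D3(BJ)/def2-SVP raises the barrier, counted from the reactant at its lowest located minimum, by 3.8 kcal/mol. Finally, in electronic energy in the gas phase, the change from B3LYP-D3(BJ)/def2-SVP to PBE0-D3(BJ)/def2-TZVP//B3LYP-D3(BJ)/def2-SVP raises the barrier, counted from the reactant at its lowest located minimum, by 4.5 kcal/mol.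

That leaves where the step leads, the two products on the right. The step has a reaction energy of 1.0 kcal/mol in electronic energy between the minima at the two ends of the path at B3LYP-D3(BJ)/def2-SVP in the gas phase. The path has a reaction energy of 5.5 kcal/mol in electronic energy between the minima at the two ends of the path at ωB97M-V/def2-TZVP//B3LYP-D3(BJ)/def2-SVP in the gas phase.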